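Two bonds have to break in `FC(F)(F)[C:9]1=[C:5](C2CC2)[C@@H:4]2CC[C@H:8]1[C:6]2=[O:3]>>[O+:3]#[C-:6].FC(F)(F)[C:9]1=[CH:8]CC[CH:4]=[C:5]1C1CC1`: C4-C6 and C8-C6. Both belong to C6, the carbonyl carbon, which bridges C4 and C8 in the bicyclic ketone on the left. The step drawn here, read from left to right, is a cheletropic loss of carbon monoxide from a cyclic ketone to a diene.

The remaining changes stay among atoms already bonded to one another. C5 carries the cyclopropyl group and C9 the trifluoromethyl group, and these two carbons share the double bond of the ketone. The six-membered ring made up of C4, C5, C9, C8 and the two methylene carbons stays intact in the diene. In that diene, C4-C5 rises to a double bond, C9-C8 rises to a double bond, and C5-C9 drops to a single bond. C6 leaves with O3 as carbon monoxide, drawn with a triple bond between the two atoms.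

The saddle point of this step and the minima on both sides were optimised at B3LYP-D3(BJ)/def2-SVP, and every other level in this discussion is a single point on those geometries. What does a change of level do to the barrier of this step? How high does the barrier stand at each level? And what energy separates the ketone from its two products? The level is B3LYP-D3(BJ)/def2-SVP in the gas phase, the energies are given in electronic energy and a barrier is counted from the reactant at its lowest located minimum, unless something else is named.

For the first of the two single-point levels, going from B3LYP-D3(BJ)/def2-SVP to M06-2X/6-31G(d)//B3LYP-D3(BJ)/def2-SVP, in electronic energy in the gas phase, moves the barrier, counted from the reactant at its lowest located minimum, by 1.0 kcal/mol: the two values count as about the same. For the second, going from B3LYP-D3(BJ)/def2-SVP to ωB97X-D/def2-SVP//B3LYP-D3(BJ)/def2-SVP, in electronic energy in the gas phase, raises the barrier, counted from the reactant at its lowest located minimum, by 8.0 kcal/mol.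

For this one saddle point of the ketone, the barrier in electronic energy above the reactant at its lowest located minimum in the gas phase, always with the saddle point and the minima on both sides as optimised at B3LYP-D3(BJ)/def2-SVP, comes to 36.7 kcal/mol at B3LYP-D3(BJ)/def2-SVP, 37.7 kcal/mol at M06-2X/6-31G(d) and 44.7 kcal/mol at ωB97X-D/def2-SVP.

The other end of the path is the pair `[C-]#[O+]` and `FC(F)(F)C1=CCCC=C1C1CC1`, each taken as a molecule on its own. The calculation assigns the step a reaction energy of 12.9 kcal/mol in electronic energy between the separate, relaxed molecules of the two sides at B3LYP-D3(BJ)/def2-SVP in the gas phase. Next in the order of levels stands a reaction energy of 11.0 kcal/mol in electronic energy between the separate, relaxed molecules of the two sides at M06-2X/6-31G(d)//B3LYP-D3(BJ)/def2-SVP in the gas phase. The last value is a reaction energy of 17.0 kcal/mol in electronic energy between the separate, relaxed molecules of the two sides at ωB97X-D/def2-SVP//B3LYP-D3(BJ)/def2-SVP in the gas phase.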